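`CC(=O)[CH:3]=[N+:6]=[N-:2].CC(C)[C:9]#[CH:8]>>CC(=O)[C@@H:3]1[N:6]=[N:2][CH:8]=[C:9]1C(C)C`

`[CH2:3]=[N+:6]=[N-:2].CC(C)[C:9]#[CH:8]>>CC(C)[C:9]1=[CH:8][N:2]=[N:6][CH2:3]1`

Each of the two reactions drawn here, read from left to right, is a 1,3-dipolar cycloaddition of a diazo compound to an alkyne.

Both reactions share the alkyne, a terminal alkyne whose C8 carries a hydrogen and whose C9 carries an isopropyl group, and both share the diazo unit C3-N6-N2, with a formal positive charge on N6 and a formal negative charge on N2. The two ends of that unit add across C9-C8: the new bond C3-C9 forms and the new bond N2-C8 forms. No bond breaks as drawn. C3-N6 drops to a single bond, and C9-C8 drops to a double bond. N6-N2 is drawn double on both sides of the arrow. The one group that is changed sits on C3, an atom that gains a bond to C9. In the acetyl member the diazo compound is diazoacetone, with an acetyl group and a hydrogen on C3; in the hydrogen member it is diazomethane, with a second hydrogen in that place. Each product is a neutral five-membered ring of C3, N6, N2, C8 and C9, with the isopropyl group on C9. The acetyl member's product has a stereocentre at C3, drawn with one configuration; the hydrogen member's product has a methylene group there.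

For either member a barrier is the height above the separated molecules; each structure is the one optimised in the gas phase, and the solvent model is laid on it by a single point; no lower barrier is named where the two lie within 1.0 kcal/mol; the barriers are told in electronic energy, all of them at B3LYP-D3(BJ)/def2-SVP.

In the gas phase the barrier is 14.5 kcal/mol for the acetyl member and 14.9 kcal/mol for the hydrogen member: the two lie 0.4 kcal/mol apart, too close to call.

The acetyl member comes to a barrier of 17.6 kcal/mol in a conductor-like polarizable continuum model of acetonitrile, the hydrogen member to one of 16.1 kcal/mol, a gap of 1.5 kcal/mol with the hydrogen member as the lower.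

From the gas phase to the conductor-like model of acetonitrile the acetyl member's barrier moves by +3.1 kcal/mol and the hydrogen member's by +1.2 kcal/mol; the hydrogen member's barrier less the acetyl member's makes a gap of +0.4 kcal/mol before the change and of -1.5 kcal/mol after, a move of 1.9 kcal/mol.

Over 326 counted pairs, made of 312 reactions of this class, a barrier's move has a median size of 1.5 kcal/mol, a gap's move one of 0.6 kcal/mol, and eight of ten gaps move by no more than 1.4 kcal/mol; the order that is called in the gas phase, in 225 pairs, stands in the conductor-like model of acetonitrile in 203, is turned round in 1 and is too close to call in 21; this pair is among those counted.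

With a further pair of the class in view, carry the gap over from the gas phase to the conductor-like model of acetonitrile unchanged and allow 1.4 kcal/mol, which covers eight cases of ten; a barrier by itself moves by 1.5 kcal/mol in the median, at least twice as far as a gap (0.6 kcal/mol); none of these numbers says how accurate the continuum model is.

Worked on this pair: a move of 1.9 kcal/mol, beyond the 1.4 kcal/mol that eight of ten keep; too close to call in the gas phase, the pair's order is called in the conductor-like model of acetonitrile: the hydrogen member has the lower barrier.

How often such an estimate holds was counted on some computed cases of the class; for further cases it may hold less often.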